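`C[NH:8][N+:4](=O)[C:7]#[C-:2]>>C[NH:8][C:2]#[C:7][N:4]=O`

As drawn, the reactant is a chain: a terminal carbanion carbon, triply bonded to a second carbon, which is bonded to a positively charged nitrogen that carries a doubly bonded oxygen and a methylamino group. In the product the methylamino group sits at the other end of the alkyne, and a nitroso group is left behind. N8-C2 forms and N8-N4 breaks.

Reactant end of the path, transition state, product end: in that order, the labelled atoms' IAO charges, at B3LYP-D3(BJ)/def2-SVP, in e: C2 -0.20, -0.11, -0.15; N8 -0.20, -0.15, -0.16; N4 0.45, 0.39, 0.29; C7 -0.20, -0.31, -0.06.

C7 is the alkyne carbon bonded to the oxidised nitrogen N4 on both sides of the arrow. In the calculation, C7 is more negative at the transition state than at either end of the path: by 0.11 e than at the reactant end, by 0.25 e than at the product end.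

Bond by bond, the Wiberg order (IAO basis, at B3LYP-D3(BJ)/def2-SVP) at the reactant end of the path, the transition state, the product end: N8-C2 0.09, 0.67, 1.59; N8-N4 1.13, 0.77, 0.06; C2-C7 2.44, 1.56, 1.29; N4-C7 1.23, 1.26, 2.14.

A synchronicity of 1 would mean that the bonds that form or break (N8-C2 and N8-N4) have all gone through the same share of their change in bond order at the transition state; it is 0.94, and the bonds that only change their order are not counted in it.

N8 is the nitrogen of the methylamino group, with one hydrogen and one methyl carbon on it, and C2 is the chain's terminal carbon. The ring of reacting atoms at the transition state has four members. N8-C2 makes up 83% of the stretching of the two forming and breaking bonds in the transition state's imaginary mode (370i cm-1): the largest share.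

Two of the changing bonds end at C7, one to the terminal carbon and one to the nitrogen that keeps the oxygen. Added up over the changing bonds that end at one atom, the Wiberg orders at the reactant end of the path, at the transition state and at the product end come to: C7 (C2-C7 and N4-C7): 3.67, 2.82, 3.43, lowest at the transition state.

Of every 100 labelled atoms, in the steps computed for this set as this one was, that have two or more changing bonds and are more negative at the transition state than at either end of the path, the sum of these bonds' orders is lowest at the transition state, by 0.10 or more against both ends, in 95, neither lowest nor highest by that much in 5, and highest in 0; C7 is one of the 95 with the lowest sum at the transition state.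

For the passage of the methylamino group from nitrogen to carbon the computed path has a barrier in electronic energy above the minimum at the reactant end of the path at ωB97M-V/def2-TZVP//B3LYP-D3(BJ)/def2-SVP in the gas phase that comes to 43.6 kcal/mol.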